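`CC(C)/[CH:3]=[S+:9]/[O-:5].C[Si](C)(C)[C:1]#[CH:2]>>CC(C)[C@H:3]1[S:9][O:5][CH:2]=[C:1]1[Si](C)(C)C`

`CC(C)/[CH:3]=[S+:9]/[O-:5].COC(OC)[C:1]#[CH:2]>>COC(OC)[C:1]1=[CH:2][O:5][S:9][C@H:3]1C(C)C`

As drawn, from left to right, either reaction is a 1,3-dipolar cycloaddition of a sulfine (a thiocarbonyl oxide) to an alkyne.

The single change between the two structures lies on C1 of the alkyne: the trimethylsilyl member carries a trimethylsilyl group there, bound through silicon, and the dimethoxymethyl member carries a dimethoxymethyl group, a carbon with one hydrogen and two methoxy groups. In both members the other alkyne carbon, C2, is a terminal carbon bearing hydrogen. The sulfine is the same molecule in both: C3 holds an isopropyl group and one hydrogen and is double-bonded to S9, which carries a formal positive charge and is joined to O5, which carries a formal negative charge. Two bonds form, C3-C1 and O5-C2, and no connection between atoms is lost. C3-S9 drops to a single bond, and C1-C2, triple in the alkyne, is double in the product. The changed group stands directly on a reacting atom: C1 gains the new bond to C3. Each product is a neutral five-membered ring of S9, O5, C2, C1 and C3, with the C1-C2 double bond in the ring, the changed group on C1 and the isopropyl group on C3, a stereocentre drawn in one configuration.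

All barriers here are electronic energies in the gas phase; both members' barriers are counted from the separated molecules; gaps of 1.0 kcal/mol or less are left uncalled; each structure is the one optimised at B3LYP-D3(BJ)/def2-SVP, whatever the level of its energy.

The trimethylsilyl member comes to a barrier of 9.6 kcal/mol at B3LYP-D3(BJ)/def2-SVP, the dimethoxymethyl member to one of 8.2 kcal/mol: the two lie 1.4 kcal/mol apart, and the dimethoxymethyl member has the lower barrier.

At B3LYP-D3(BJ)/def2-TZVP, the trimethylsilyl member has a barrier of 17.9 kcal/mol and the dimethoxymethyl member one of 17.7 kcal/mol; the gap, 0.2 kcal/mol, is too close to call.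

From B3LYP-D3(BJ)/def2-SVP to B3LYP-D3(BJ)/def2-TZVP the trimethylsilyl member's barrier moves by +8.3 kcal/mol and the dimethoxymethyl member's by +9.5 kcal/mol; the gap, the dimethoxymethyl member's barrier less the trimethylsilyl member's, goes from -1.4 kcal/mol to -0.2 kcal/mol: a move of 1.2 kcal/mol.

Over 562 counted pairs, made of 457 reactions of this class, barriers move by 8.1 kcal/mol in the median, gaps by 0.6 kcal/mol, each taken without its sign; in eight of ten pairs the gap moves by 1.0 kcal/mol at most; where the gap is called at B3LYP-D3(BJ)/def2-SVP, in 276 pairs, the order holds at B3LYP-D3(BJ)/def2-TZVP in 217, turns in none and is too close to call in 59; the count holds this pair too.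

If a further pair of this class is in question, the gap at B3LYP-D3(BJ)/def2-TZVP is estimated as the gap at B3LYP-D3(BJ)/def2-SVP, plus or minus 1.0 kcal/mol in eight cases of ten; a barrier by itself moves by 8.1 kcal/mol in the median, at least twice as far as a gap (0.6 kcal/mol); these numbers are on the change of level alone, not on how true either level is.

Here the gap moves by 1.2 kcal/mol and so lies beyond the 1.0 kcal/mol that eight of ten keep; and the order that is called at B3LYP-D3(BJ)/def2-SVP cannot be called at B3LYP-D3(BJ)/def2-TZVP.

How often such an estimate holds was counted on some computed cases of the class; for further cases it may hold less often.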